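In the reaction `COC(=O)[C:4]1=[C:7](c2cccc(C#N)c2)[N:10](C)[C:2](=[O:3])[C:9]1=[O:1]>>COC(=O)[C:4](/[C:7](c1cccc(C#N)c1)=[N:10]/C)=[C:9]=[O:1].[C-:2]#[O+:3]`, the reactant carries a methyl ester group on C4, a phenyl group with a cyano group in the meta position on C7, and a methyl group on N10. The step drawn here, read from left to right, is a loss of carbon monoxide from a pyrrole-2,3-dione to an imidoylketene. The reactant is built on a five-membered ring of four carbons and one nitrogen, in the sequence C2, C9, C4, C7, N10. C2 is an amide carbonyl carbon, bonded to N10 and C9 and doubly bonded to O3. C9 is a ketone carbon, bonded to C2 and C4 and doubly bonded to O1, which places the two carbonyl groups on neighbouring ring atoms. C4 and C7 are joined by the double bond of the ring. Two bonds break, N10-C2 and C2-C9, and both belong to C2. C2 and O3 leave as carbon monoxide, drawn with a triple bond, a formal negative charge on C2 and a formal positive charge on O3. The ring is open in the organic product, a chain in which N10 and C9 stand at the two ends of the C7-C4 link. N10-C7 rises to a double bond, which makes C7 an imine carbon and N10 an imine nitrogen. C4-C7 drops to a single bond. C9-C4 rises to a double bond, and C9 then has two neighbours, C4 and O1, with a double bond to each. The level is B3LYP-D3(BJ)/def2-SVP throughout, and the kind of energy is electronic; a solvent model enters by single points alone, on the geometries optimised in the gas phase; barriers are heights above the reactant at its lowest located minimum. The barrier of this step is 44.9 kcal/mol in the gas phase, 47.8 kcal/mol in a conductor-like polarizable continuum model of toluene; the shift with the change of medium is +2.9 kcal/mol. Across the 245 steps counted in this class, the shifts centre on a median of +2.8 kcal/mol, with eight of ten inside +2.1 kcal/mol to +3.2 kcal/mol; this step is one of the counted; it lies within that span. With a further step of the class in view, the barrier in the conductor-like model of toluene is estimated as the one in the gas phase plus 2.8 kcal/mol; the margin that goes with the estimate is 0.7 kcal/mol, the farthest that the span runs from its median; what the margin covers is the shift's spread among the counted steps, not a model's error. With this step's own numbers the rule reads 44.9 kcal/mol plus 2.8 kcal/mol, or 47.7 kcal/mol; the calculation in the conductor-like model of toluene gives 47.8 kcal/mol; the two lie 0.1 kcal/mol apart, inside the margin; without the 2.8 kcal/mol of the rule the gap is 2.9 kcal/mol.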